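`CC[C:7](C(=O)OC)=[N+:2]=[N-:3].c1coc([C:4]#[CH:5])c1`

Student: What happens in the reaction of this diazo compound with the alkyne that carries a furan ring?

Tutor: Two bonds have to be made in this reaction, C7-C5 and N3-C4: `CC[C:7](C(=O)OC)=[N+:2]=[N-:3].c1coc([C:4]#[CH:5])c1>>CC[C@@:7]1(C(=O)OC)[N:2]=[N:3][C:4](c2ccco2)=[CH:5]1`

The step drawn here, read from left to right, is a 1,3-dipolar cycloaddition of a diazo compound to an alkyne.

Let us read the two sides slowly, atom by atom. On the left, C7 is the diazo carbon. It carries an ethyl group and a methyl ester group, and a double bond joins it to N2. N2 bears the formal plus charge and is joined to N3, the end atom of the diazo unit, which bears the formal minus charge. In the other partner, C4 and C5 are the two carbons of the triple bond. C4 carries the furan ring, and C5 carries one hydrogen.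

Now the right side. C7 still carries its ethyl and ester groups, and it also has single bonds to N2 and to C5. It now holds four different groups, and the drawing fixes its handedness. C7-N2 is a double bond on the left and a single bond on the right. C5-C4 is a triple bond on the left and a double bond on the right. The formal charges are gone from the drawing. The drawn product holds a five-membered ring.

That is all the structures can tell us, so let us turn to the calculation. For what comes next, here the level is B3LYP-D3(BJ)/def2-SVP in the gas phase, energies are told in electronic energy and a barrier is measured from the complex of the two partners, save where something else is named. Likewise, by bond order is meant the Wiberg bond order in the IAO basis, by charge the IAO charge.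

We can now take the open matters one at a time. Where does the transition state lie?

The transition state comes at 33% of the stretch of the path in which the bonds change.

The atoms to watch at that place are C7 and C5, and then N3 and C4.

33% of the way along the stretch of the path in which the bonds change, the electronic energy at B3LYP-D3(BJ)/def2-SVP in the gas phase lies 19.1 kcal/mol above the complex of the two partners; C7-C5 measures 2.19 Å (bond order 0.31), N3-C4 measures 2.33 Å (0.25).

How high is the barrier of this step?

The calculation finds a 19.1 kcal/mol barrier above the complex of the two partners, in electronic energy at B3LYP-D3(BJ)/def2-SVP in the gas phase. Beside it stands a 20.3 kcal/mol barrier above the complex of the two partners, in electronic energy at ωB97M-V/def2-TZVP//B3LYP-D3(BJ)/def2-SVP in the gas phase.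

How far have the two forming bonds come at the transition state?

At the transition state the two forming bonds stand, on average, at 27% of their change in bond order; under 40% counts as early and over 60% as late, so it is early; the per cent of the stretch measures something else, the place on the way.

Along the path the bonds change in one stage.

Go on along the path and look again at C7-C5 and N3-C4.

75% of the way along the stretch of the path in which the bonds change, the electronic energy at B3LYP-D3(BJ)/def2-SVP in the gas phase lies 8.3 kcal/mol below the complex of the two partners; C7-C5 measures 1.68 Å (bond order 0.88), N3-C4 measures 1.89 Å (0.74).

The path goes on beyond the point at 75% of that stretch: the energy there is still 32.1 kcal/mol above the minimum at the product end of the path.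

For the path as a whole there is a reaction energy that comes to -40.4 kcal/mol between the minima at the two ends of the path, in electronic energy at B3LYP-D3(BJ)/def2-SVP in the gas phase.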